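`COC(=O)[c:6]1[n:1][n:4][n:5](-c2ccc(Br)cc2)[n:9]1`

An ester group on C6 and a para-bromophenyl group on N5 are the two substituents of the ring in `COC(=O)[c:6]1[n:1][n:4][n:5](-c2ccc(Br)cc2)[n:9]1>>COC(=O)[C:6]#[N+:9][N-:5]c1ccc(Br)cc1.[N:1]#[N:4]`. The step drawn here, read from left to right, is a loss of dinitrogen from a 2,5-disubstituted tetrazole to a nitrile imine. The reactant is a single molecule built on a five-membered ring of one carbon atom and four nitrogen atoms. Read in sequence, the ring atoms are C6, N1, N4, N5 and N9, and N9 closes the ring back onto C6. The ester on C6 is a methyl ester, joined to the ring through its carbonyl carbon. The aryl ring on N5 is joined through a carbon atom, and its bromine stands para to that attachment. N1, N4 and N9 carry no substituent. Drawn with localised bonds and with no formal charges, the ring has double bonds at C6-N9 and N4-N1. C6-N1 and N5-N4 are single bonds, and a further single bond joins N5 to N9. Two bonds break in this step: C6-N1 and N5-N4. These are the two ring bonds that hold the pair N1 and N4 in the ring, one on each side of it. In the same step, N4-N1 rises to a triple bond, and this pair of atoms is lost as dinitrogen, `N#N`. C6-N9 rises to a triple bond as well. The ring is gone from the other product, `COC(=O)[C:6]#[N+:9][N-:5]c1ccc(Br)cc1`, an open chain in which C6 bears the ester group and the new triple bond, N9 bears a formal positive charge, and N5, still carrying the aryl group, bears a formal negative charge. B3LYP-D3(BJ)/def2-SVP for energies, geometries and harmonic frequencies alike, an ideal gas at 298.15 K and 1 atm; in this class one molecule passes through the saddle point, and barriers count from the reactant at its lowest located minimum. Added here are the changes in zero-point energy and thermal enthalpy and the entropy term, which is minus the temperature times the change in entropy. 35.1 kcal/mol in electronic energy, 29.6 kcal/mol in free energy: a correction of -5.5 kcal/mol. One molecule keeps its translation and nearly all its rotation: the entropy term alone comes to -2.6 kcal/mol. Over 197 counted reactions of the class: a median of -4.7 kcal/mol, -5.0 kcal/mol to -4.1 kcal/mol for four in five; here it lies under that range. What to try on a further reaction of the class: take off 4.7 kcal/mol, allow a margin of 0.6 kcal/mol; at least four cases in five stayed inside that. What the median correction gives here, 30.4 kcal/mol, misses the computed 29.6 kcal/mol by 0.8 kcal/mol: outside the margin.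

How often such an estimate holds was counted on some computed cases of the class; for further cases it may hold less often.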